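`C[C:8]#[N+:2][CH-:5]/[C:7](C)=[C:3](/c1ccccn1)[CH3:1]`

The carbons of the bonds to be made and broken, H1-C8 and H1-C1, carry their labels in `C[C:8]#[N+:2][CH-:5]/[C:7](C)=[C:3](/c1ccccn1)[CH3:1]>>C/[CH:8]=[N:2]/[CH:5]=[C:7](/C)[C:3](c1ccccn1)=[CH2:1]`. The step drawn here, read from left to right, is a [1,6] shift of hydrogen from a methyl group, cis to the dipole on the far carbon of the vinyl group, to the nitrile carbon of a C-vinyl nitrile ylide, giving a 2-azatriene. In the reactant as drawn, C8 carries a methyl group and a triple bond to N2, N2 carries the formal positive charge, and C5, with one hydrogen, carries the formal negative charge. C5 is bonded to C7, which bears a methyl group and a double bond to C3. C3 bears a pyridine ring, joined through the ring carbon next to the ring nitrogen, and the methyl carbon C1, which holds H1 and two further hydrogens. H1 passes from C1 to C8: H1-C1 breaks and H1-C8 forms. In the same step C1-C3 rises to a double bond, C3-C7 drops to a single bond and C7-C5 rises to a double bond. In the product C8 bears the former H1 beside its methyl group and has a double bond to N2, C1 is a methylene end, and the formal charges are gone. Both barriers start from the reactant at its lowest located minimum; B3LYP-D3(BJ)/def2-SVP, gas phase, is the level of geometries, harmonic frequencies and energies alike; in this class one molecule passes through the saddle point. At absolute zero the vibrations still hold energy, the zero-point energy; its change up to the saddle point corrects the electronic barrier. -2.0 kcal/mol: that is the correction of this step, whose barrier is 11.7 kcal/mol in electronic energy and 9.7 kcal/mol with zero-point energy. The corrections of 166 counted steps of the class have a median of -2.2 kcal/mol; four fifths lie from -2.5 kcal/mol to -2.0 kcal/mol; the step told here lies at the upper end of that range. The rule to carry over: electronic barrier less 2.2 kcal/mol gives the barrier with zero-point energy, within 0.3 kcal/mol for at least four in five counted steps. Here: 11.7 kcal/mol less 2.2 kcal/mol leaves 9.5 kcal/mol, against 9.7 kcal/mol computed: 0.2 kcal/mol apart, inside the margin.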